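`[H]/[N:1]=[C:4](/N)C[CH2:5][C:3](=O)C(=O)O`

Notes to self, reading off the drawing: C4 carries an amino group and a double bond to N1, N1 carries one hydrogen, and C3 is a ketone carbon with a carboxylic acid group on it. The step as drawn is `[H]/[N:1]=[C:4](/N)C[CH2:5][C:3](=O)C(=O)O>>N[C:4]1([NH:1][C:3](=O)C(=O)O)C[CH2:5]1`. The class of this step gathers steps that start from one molecule, drawn from a public data set and recomputed alike, in each of which, as here, a carbon-carbon bond forms, a carbon-nitrogen bond forms, a carbon-carbon bond breaks and a carbon-nitrogen double bond becomes a single bond. The sorting looks at the changing bonds and at which of them share an atom, at nothing beyond in the molecule; the members hold up to 10 non-hydrogen atoms. The reactant is an open chain with an amidine at one end and an alpha-keto acid at the other. Running along the chain, the atoms are C4, an unlabelled methylene carbon, C5, C3 and the carboxyl carbon. C5 is a methylene carbon as well, bonded to C3 and to the unlabelled methylene carbon. All four changing bonds lie among N1, C3, C4 and C5. C4-C5 forms, joining the amidine carbon to the methylene carbon next to the ketone. N1-C3 forms, placing the nitrogen on the ketone carbon. C5-C3 breaks, cutting the chain between that methylene carbon and the ketone carbon. C4-N1 drops to a single bond. At the saddle point the reacting atoms form a ring of four atoms, in the order N1, C4, C5, C3. The product holds a new cyclopropane ring of three carbons. Its members are C4, C5 and the unlabelled methylene carbon. C4 now bears the amino group and N1 on top of its two ring bonds. N1 links C4 to C3 and bears one hydrogen. C3 is now an amide carbon, with N1, its oxygen and the acid group on it. Both barriers are electronic energies in the gas phase, counted from the minimum at the reactant end of the path, on geometries from B3LYP-D3(BJ)/def2-SVP. 52.8 kcal/mol at B3LYP/def2-SVP, 51.9 kcal/mol at B3LYP-D3(BJ)/def2-SVP: this step's barrier moves by -0.9 kcal/mol between the two. For that change the class's median is -0.6 kcal/mol over 101 steps computed alike; eight of ten lie between -1.7 kcal/mol and 0.0 kcal/mol; this step lies inside that span. The class's median move, -0.6 kcal/mol, is smaller than the allowance, so it is the allowance that counts; for a next step of this class computed alike, add the class's median to its barrier at B3LYP/def2-SVP and allow 1.1 kcal/mol either way for the barrier at B3LYP-D3(BJ)/def2-SVP: eight of ten or more of the counted steps lay inside. Left as it stands, this step's 52.8 kcal/mol at B3LYP/def2-SVP lies 0.9 kcal/mol from its barrier at B3LYP-D3(BJ)/def2-SVP; the class's median added gives a sum of 52.2 kcal/mol, 0.3 kcal/mol away: within the allowance. This step belongs to the 101 steps counted.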